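In `C=C[N:1]=[N+:4]=[N-:2].C[C:3](Oc1ccccc1)=[CH2:9]>>C=C[N:1]1[N:4]=[N:2][C@:3](C)(Oc2ccccc2)[CH2:9]1` two new bonds have to be made, N1-C9 and N2-C3. C9-C3 drops to a single bond, and N1-N4 drops to a single bond as well. The two end nitrogens of the azide, N1 and N2, get tied to the two alkene carbons, and a ring of five atoms closes: N1, N4, N2, C3 and C9. C3 carries the methyl and the phenoxy group, C9 is the methylene end, and N1 keeps its vinyl group. The step drawn here, read from left to right, is a 1,3-dipolar cycloaddition of an azide to an alkene.

Before I plan around this step, I want one number for how hard it is. But which number? How high is the saddle point, in what kind of energy, and counted from where?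

Unless the sentence names something else, read every energy as electronic energy at ωB97M-V/def2-TZVP on geometries from B3LYP-D3(BJ)/def2-SVP in the gas phase and every barrier as measured from the separated molecules. The starting figure from the calculation is a barrier of 26.1 kcal/mol at ωB97M-V/def2-TZVP//B3LYP-D3(BJ)/def2-SVP in the gas phase, in electronic energy, above the separated molecules. With zero-point energy included, the same saddle point comes out with a barrier of 27.1 kcal/mol at ωB97M-V/def2-TZVP//B3LYP-D3(BJ)/def2-SVP in the gas phase, in electronic energy with zero-point energy, above the separated molecules. Enthalpy is the next kind of energy, and there the calculation has a barrier of 26.5 kcal/mol at ωB97M-V/def2-TZVP//B3LYP-D3(BJ)/def2-SVP in the gas phase, in enthalpy, above the separated molecules.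

Next comes the quantity that enters a rate: the cost of getting from the start to the saddle point once the thermal motion of the molecules at a given temperature is counted in. The harmonic treatment comes to a barrier of 40.3 kcal/mol at ωB97M-V/def2-TZVP//B3LYP-D3(BJ)/def2-SVP in the gas phase, in free energy (harmonic, 1 atm), above the separated molecules. Handling the low modes differently gives a barrier of 40.8 kcal/mol at ωB97M-V/def2-TZVP//B3LYP-D3(BJ)/def2-SVP in the gas phase, in free energy (low modes after Grimme, 1 atm), above the separated molecules. A change of standard state then brings us to a barrier of 38.9 kcal/mol at ωB97M-V/def2-TZVP//B3LYP-D3(BJ)/def2-SVP in the gas phase, in free energy (low modes after Grimme, 1 M), above the separated molecules.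

All of these count from the separated molecules. The two partners can also sit together in a complex, and that minimum is a starting point of its own. How does the climb read from there? It comes out as a barrier of 30.1 kcal/mol at ωB97M-V/def2-TZVP//B3LYP-D3(BJ)/def2-SVP in the gas phase, in electronic energy, above the complex of the two partners. The matching free-energy figure is a barrier of 32.1 kcal/mol at ωB97M-V/def2-TZVP//B3LYP-D3(BJ)/def2-SVP in the gas phase, in free energy (low modes after Grimme, 1 M), above the complex of the two partners. Counted from the complex of the two partners the barrier in electronic energy at B3LYP-D3(BJ)/def2-SVP in the gas phase is 6.1 kcal/mol higher than counted from the separated molecules. One caution: in a basis of this size each partner borrows the other's basis functions once the two are close, which lowers the complex and the transition state by a few kcal/mol against the separated molecules (basis-set superposition).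

Where does the step lead? The step ends with a reaction energy of -19.9 kcal/mol at B3LYP-D3(BJ)/def2-SVP in the gas phase, in electronic energy, between the minima at the two ends of the path. It also carries a reaction energy of -24.3 kcal/mol at ωB97M-V/def2-TZVP//B3LYP-D3(BJ)/def2-SVP in the gas phase, in electronic energy, between the minima at the two ends of the path.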